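In `C/[CH:9]=[CH:3]/[CH:1]=[CH:4]/Cl.Clc1cccc(C[CH:6]=[O:2])c1>>C[C@H:9]1[CH:3]=[CH:1][C@@H:4](Cl)[O:2][C@H:6]1Cc1cccc(Cl)c1`, the bonds to be made are C9-C6 and C4-O2. As drawn, no bond breaks outright: in the aldehyde, C6-O2 drops to a single bond. In the diene, C9-C3 drops to a single bond, C1-C4 drops to a single bond and C3-C1 rises to a double bond. The product holds C9, C3, C1, C4, O2 and C6 in a six-membered ring, with the methyl group on C9, the chlorine on C4 and the chlorine-bearing benzyl group on C6.

The step drawn here, read from left to right, is a hetero-Diels-Alder reaction of a diene with a heterodienophile.

The saddle point of this step and the minima on both sides were optimised at B3LYP-D3(BJ)/def2-SVP, and at the saddle point the reacting atoms form a ring of six atoms, endo. Every other level here is a single point on those geometries. How high is the barrier at each level? What is the reaction energy at each? And how far does each barrier lie from the value at the level of the geometry?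

Energies are given in electronic energy at B3LYP-D3(BJ)/def2-SVP in the gas phase and a barrier is counted from the separated molecules, unless something else is named. For this step the calculation gives a barrier of 15.8 kcal/mol at B3LYP-D3(BJ)/def2-SVP in the gas phase, in electronic energy, above the separated molecules. The single points come next, one level at a time, and the first of them returns a barrier of 14.0 kcal/mol at PBE0-D3(BJ)/def2-SVP//B3LYP-D3(BJ)/def2-SVP in the gas phase, in electronic energy, above the separated molecules. The second brings a barrier of 19.1 kcal/mol at ωB97X-D/def2-SVP//B3LYP-D3(BJ)/def2-SVP in the gas phase, in electronic energy, above the separated molecules. The third, with its other basis set, stands at a barrier of 24.0 kcal/mol at ωB97X-D/def2-TZVP//B3LYP-D3(BJ)/def2-SVP in the gas phase, in electronic energy, above the separated molecules.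

Now the energy of the whole step, in the same order of levels. The geometry's own level yields a -28.7 kcal/mol reaction energy at B3LYP-D3(BJ)/def2-SVP in the gas phase, in electronic energy, between the separate, relaxed molecules of the two sides. Next stands a -35.7 kcal/mol reaction energy at PBE0-D3(BJ)/def2-SVP//B3LYP-D3(BJ)/def2-SVP in the gas phase, in electronic energy, between the separate, relaxed molecules of the two sides. The following single point supplies a -33.2 kcal/mol reaction energy at ωB97X-D/def2-SVP//B3LYP-D3(BJ)/def2-SVP in the gas phase, in electronic energy, between the separate, relaxed molecules of the two sides. The set closes with a -24.8 kcal/mol reaction energy at ωB97X-D/def2-TZVP//B3LYP-D3(BJ)/def2-SVP in the gas phase, in electronic energy, between the separate, relaxed molecules of the two sides.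

What remains is the distance of each barrier from the value at the geometry's own level. The comparison starts with the level that shares its basis set with the geometry's own. Set against B3LYP-D3(BJ)/def2-SVP, PBE0-D3(BJ)/def2-SVP//B3LYP-D3(BJ)/def2-SVP lowers the barrier, counted from the separated molecules, by 1.8 kcal/mol; both barriers are in electronic energy in the gas phase. The next level keeps that basis set. Set against B3LYP-D3(BJ)/def2-SVP, ωB97X-D/def2-SVP//B3LYP-D3(BJ)/def2-SVP raises the barrier, counted from the separated molecules, by 3.3 kcal/mol; both barriers are in electronic energy in the gas phase. The remaining level is the one with the other basis set. Set against B3LYP-D3(BJ)/def2-SVP, ωB97X-D/def2-TZVP//B3LYP-D3(BJ)/def2-SVP raises the barrier, counted from the separated molecules, by 8.2 kcal/mol; both barriers are in electronic energy in the gas phase.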